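`COC(OC)[C:8]1([Se@@:5](C)=[O:7])CC[CH2:2]1>>COC(OC)[C:8]1=[CH:2]CC1.C[Se:5][OH:7]`

`C[Se@:5](=[O:7])[C:8]1(C2CCCC2)CC[CH2:2]1>>C[Se:5][OH:7].C1CCC([C:8]2=[CH:2]CC2)C1`

One class holds both reactions shown: taken from left to right as drawn, either one is a selenoxide syn elimination.

The dimethoxymethyl member and the cyclopentyl member share a left-hand side built on a four-membered carbon ring. Ring atom C8 carries Se5, which bears a methyl group and O7, and the adjacent ring atom C2 carries H2. Each right-hand side consists of two separate molecules. One is a cyclobutene whose ring contains C2 and C8. The other is a chain of the methyl group, Se5, O7 and H2, with O7 bonded to both Se5 and the former H2. The new bond on the right-hand side is H2-O7, and C2-C8 rises to a double bond. H2-C2 breaks, and C8-Se5 breaks. The bond between selenium and oxygen is drawn double on the left-hand side and single on the right-hand side. The one group that is changed is a dimethoxymethyl group in the dimethoxymethyl member and a cyclopentyl group in the cyclopentyl member. On the left-hand side it stands directly on C8, an atom whose bonds change, with Se5 on the same carbon. On the right-hand side it stands on C8 as a substituent at one end of the double bond, and the selenium-containing molecule holds no part of it.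

The four numbers rest on the structures optimised in the gas phase; one definition serves both members: right-hand side less left-hand side, taken between the separate, relaxed molecules of the two sides; reaction energies are ranked with their signs, the more negative being the lower, and not ranked at 1.0 kcal/mol or less apart; the level B3LYP-D3(BJ)/def2-SVP and electronic energy are common to the four reaction energies. In the gas phase, 6.4 kcal/mol is computed as the reaction energy of the dimethoxymethyl member, 7.4 kcal/mol as that of the cyclopentyl member; with a difference of 1.0 kcal/mol no lower member is named. Taken in a conductor-like polarizable continuum model of toluene, the reaction energy is 7.3 kcal/mol in the dimethoxymethyl member's case and 8.5 kcal/mol in the cyclopentyl member's: a difference of 1.2 kcal/mol, and the dimethoxymethyl member lies lower. Subtracting the dimethoxymethyl member's reaction energy from the cyclopentyl member's gives the energy of a formal exchange: the cyclopentyl member's reaction forwards, the dimethoxymethyl member's backwards. The shifts from the gas phase to the conductor-like model of toluene are +0.9 kcal/mol (the dimethoxymethyl member) and +1.1 kcal/mol (the cyclopentyl member); the difference reads +1.0 kcal/mol in the gas phase and +1.2 kcal/mol in the conductor-like model of toluene and so changes by 0.2 kcal/mol. From 61 reactions of this class 56 pairs were formed and counted: a reaction energy shifts by 0.4 kcal/mol in the median, a difference by 0.5 kcal/mol (sizes only); eight in ten differences change by 0.9 kcal/mol at most; of 41 pairs with a lower member in the gas phase, that member is still the lower in the conductor-like model of toluene in 39, the other one in none, and the call is too close in 2; this pair was itself counted. For one more pair from the class, the difference in the conductor-like model of toluene can be put equal to the one in the gas phase, a rule that is off by 0.9 kcal/mol or less eight times out of ten; the lower member stays the lower in 39 of 41 pairs that can be ranked; in this class one reaction energy alone shifts no more than a difference changes: 0.4 kcal/mol against 0.5 kcal/mol in the median; agreement between the two settings is counted; the accuracy of the continuum model is a separate matter. The rule, applied to this pair, misses by 0.2 kcal/mol, within the 0.9 kcal/mol allowed; and a ranking is possible in the conductor-like model of toluene (the dimethoxymethyl member lower) but not in the gas phase.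

How often such an estimate holds was counted on some computed cases of the class; for further cases it may hold less often.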